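Let us take our time over what we have on the board: `C(c1ccccc1)N1CCC(CCNC(C[N:9]([C@H]2c3ccccc3CC2)CCC[CH2:6][Br:7])=O)CC1>>c12ccccc1CC[C@H]2[N+:9]1(CC(=O)NCCC2CCN(Cc3ccccc3)CC2)[CH2:6]CCC1.[Br-:7]`.

At first sight the forecaster thought of a back-side attack: N9 should come in on C6 and should expel bromide, closing a five-membered ring. The step is a ring closure in which an amine drives out bromide from its own chain. We can read the charges off the drawing: the reactant is neutral, and the products are a cation with its positive charge on N9 and a bromide anion.

The forecaster reasoned that in the gas phase the separating charges would have only their mutual attraction to pay for them. It inferred that this cost should appear in the barrier and should push the transition state late, with the carbon-bromine bond stretched before the new bond would be complete.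

The forecaster judged that C6 should be easy to reach as a primary carbon, and that a five-membered closure should be favourable. It thought N9 a fairly good nucleophile, one that the amide carbonyl on the neighbouring methylene might weaken slightly. The forecaster argued that the amide hydrogen should be able to reach the departing bromide, and that this contact should lower the barrier noticeably compared with a bare amine and alkyl bromide. For the lengths, the forecaster expected a well-stretched C6-Br7 bond, and it expected a well-developed N9-C6 bond because of the late transition state and the ring tether.

Now we turn to the calculation. Behind the geometries and energies stands OrbMol v2, a neural network potential. Barriers count from the minimum on the reactant side, as gas-phase electronic energy.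

How high is the climb? The ring closure comes with a barrier of 26.3 kcal/mol. The blind forecast of 23.0 kcal/mol for the barrier ended up 3.3 kcal/mol too low. The step as drawn carries a -10.2 kcal/mol reaction energy, between the two end minima, with the products still together as an ion pair. The path began from a single starting conformer.

Let us go to the geometry and write the two pictures side by side. We begin with the bond to bromine, which shows C6-Br7 of length 1.95 Å at the reactant end of the path and C6-Br7 at 2.48 Å in the transition structure. The forecast of 2.55 Å for C6-Br7 lay 0.07 Å too long.

One convention goes on the board here: GFN2-xTB provided the Wiberg bond orders. Beside the lengths we write C6-Br7 with a bond order of 0.57 at the saddle and N9-C6 with a bond order of 0.30.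

On the nitrogen side the board carries N9-C6 measuring 1.51 Å at the end of the path, and then N9-C6 at 2.08 Å at the saddle. The forecast of 2.02 Å for N9-C6 proved 0.06 Å too short. The potential mimics ωB97M-V in def2-TZVPD.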